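Start with what the forecaster had in front of it: the structures, the bonds that change, the level and the medium. It had no energy and no distance from the calculation. You get the same view now, so look at the drawing: `[NH+:2]1(CCCC1)[C@@]([O-:6])(c1nc(-c2cccnc2)[nH]c1C(O)=O)OC.c1c[nH:10][c:5](cc1)=[O:7]>>[OH:6][C@@](OC)(c1nc(-c2cnccc2)[nH]c1C(=O)O)[N:2]1CCCC1.c1[n:10][c:5](ccc1)[OH:7]`

The change drawn is a proton relay by way of 2-pyridone that turns a zwitterionic tetrahedral adduct into the neutral form.

What can you read off this yourself? On the left, N2 carries H2 and a positive charge, O6 carries a negative charge, and the pyridone holds H10 on N10 and O7 on C5. On the right, the former H10 sits on O6 and the former H2 sits on O7. Two bonds form, O6-H10 and H2-O7, and two break, N2-H2 and N10-H10.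

What would someone make of these structures with no numbers at hand? The forecaster reasoned that the alkoxide at O6 was a far stronger base than the deprotonated pyridone and that the ammonium at N2 was a strong acid. It concluded that the step should be strongly downhill, with an early transition state. It expected only the two strong contacts binding the reactants to keep the barrier from vanishing.

And how should the two protons move? The forecaster judged the transfers to be concerted but asynchronous. Moving H10 first would leave a pyridonate beside the ammonium, and the forecaster judged that pair tolerable. Moving H2 first would put a cation on the pyridone beside a naked alkoxide, and that would be less favourable. It reasoned that the pull of the alkoxide should lead, so H10 should be the proton in front at the transition state, its bond to N10 clearly stretched. H2 should stay mostly on N2. It reasoned that O7 should gain basicity as N10 lost its proton, so the gap between H2 and O7 should be closing.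

Now you can turn to the calculation. The source of both geometries and energies is OrbMol v2, a neural network potential. Energies are gas-phase electronic energy, counted from the minimum at the start of the path, unless noted; in that minimum the molecules form one complex.

What does the whole step cost or release? You get a reaction energy of -0.6 kcal/mol between the path's two minima, with the products still together as one complex. At this level, and between these minima, the step is less downhill than the forecaster expected.

And how high is the climb? The computation returns a barrier of 4.2 kcal/mol. The blind guess of 3.0 kcal/mol for the barrier came out 1.2 kcal/mol too low. The path was followed from a single starting conformer.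

Now the ring proton of the pyridone, H10. The optimised structures have N10-H10 of length 1.05 Å at the reactant end and an N10-H10 distance of 1.36 Å at the transition state. The guess of 1.30 Å for N10-H10 came out 0.06 Å too short.

What about the bond that H10 makes to O6? Here you find O6-H10 of length 1.15 Å at the saddle point and an O6-H10 distance of 0.99 Å in the path's last minimum. The bond orders are of Wiberg's kind, by GFN2-xTB. The two bonds of H10 then carry N10-H10 with a bond order of 0.35 in the transition structure and O6-H10 with a bond order of 0.52.

Now H2. N10-H10 in the transition structure, 1.36 Å, is longer than N2-H2, 1.08 Å. For N2-H2 you can add an N2-H2 distance of 1.04 Å at the reactant end of the path and N2-H2 with a bond order of 0.73 at the transition state. The oxygen of the pyridone comes in with O7-C5 with a bond order of 1.41, and its contact to the proton has H2-O7 with a bond order of 0.16. The remaining distance is H2-O7, with H2-O7 at 1.01 Å at the product end and an H2-O7 distance of 1.54 Å in the transition state. The forecast of 1.40 Å for H2-O7 ended up 0.14 Å too short. The potential was fitted to ωB97M-V in def2-TZVPD. A fit to DFT on steps of this kind lowered the energy of the saddle point by three tenths of a kcal/mol.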